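How high is the barrier for carrying this acyl group from one oxygen to the other, and how far does that number differ from one level of theory to another?

Let us start with the step as drawn: `COC[C:7](=[O:1])/[CH:8]=[C:4](/C)[O:9][C:5](C)=O>>COC/[C:7]([O:1][C:5](C)=O)=[CH:8]/[C:4](C)=[O:9]`. One bond has to be made, O1-C5, and one has to be broken, O9-C5, so C5, with its methyl group and its carbonyl oxygen, passes from O9 to O1. Now look at the chain that links those two oxygens. C7-C8 rises to a double bond and C4-O9 rises to a double bond, and O1-C7 drops to a single bond and C8-C4 drops to a single bond. In the reactant, O1 is the carbonyl oxygen on C7 and O9 links C4 to the acyl group. In the product, O1 carries the acyl group and O9 is the carbonyl oxygen on C4. The step drawn here, read from left to right, is a 1,5-shift of an acyl group between the two oxygens of an enol ester of a 1,3-dicarbonyl compound.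

The saddle point and the minima on both sides were optimised at B3LYP-D3(BJ)/def2-SVP, and every other level you will meet here is a single point on those geometries. Two questions are open. How high does the saddle point stand above the reactant at each level? And how far does each of those barriers lie from the one at the level of the geometry?

For the energies, the level is B3LYP-D3(BJ)/def2-SVP in the gas phase and the energies are given in electronic energy, unless something else is named; a barrier is counted from the reactant at its lowest located minimum. On that footing, the calculation finds a 13.3 kcal/mol barrier in electronic energy above the reactant at its lowest located minimum at B3LYP-D3(BJ)/def2-SVP in the gas phase. The first single point yields a 12.7 kcal/mol barrier in electronic energy above the reactant at its lowest located minimum at B3LYP/def2-SVP//B3LYP-D3(BJ)/def2-SVP in the gas phase. The second yields a 12.5 kcal/mol barrier in electronic energy above the reactant at its lowest located minimum at PBE0-D3(BJ)/def2-TZVP//B3LYP-D3(BJ)/def2-SVP in the gas phase. A third single point comes out at a 15.5 kcal/mol barrier in electronic energy above the reactant at its lowest located minimum at ωB97X-D/def2-TZVP//B3LYP-D3(BJ)/def2-SVP in the gas phase. The fourth brings a 15.0 kcal/mol barrier in electronic energy above the reactant at its lowest located minimum at ωB97M-V/def2-TZVP//B3LYP-D3(BJ)/def2-SVP in the gas phase. The fifth brings a 17.0 kcal/mol barrier in electronic energy above the reactant at its lowest located minimum at M06-2X/6-311+G(d,p)//B3LYP-D3(BJ)/def2-SVP in the gas phase.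

Now the two ends of the step, reactant and product. Here the computed value is a 1.1 kcal/mol reaction energy in electronic energy between the separate, relaxed molecules of the two sides at B3LYP-D3(BJ)/def2-SVP in the gas phase. The single points, in the same order, start with a 0.7 kcal/mol reaction energy in electronic energy between the separate, relaxed molecules of the two sides at B3LYP/def2-SVP//B3LYP-D3(BJ)/def2-SVP in the gas phase and a 0.7 kcal/mol reaction energy in electronic energy between the separate, relaxed molecules of the two sides at PBE0-D3(BJ)/def2-TZVP//B3LYP-D3(BJ)/def2-SVP in the gas phase. Next stand a 0.4 kcal/mol reaction energy in electronic energy between the separate, relaxed molecules of the two sides at ωB97X-D/def2-TZVP//B3LYP-D3(BJ)/def2-SVP in the gas phase and a 0.6 kcal/mol reaction energy in electronic energy between the separate, relaxed molecules of the two sides at ωB97M-V/def2-TZVP//B3LYP-D3(BJ)/def2-SVP in the gas phase. The series closes with a 0.8 kcal/mol reaction energy in electronic energy between the separate, relaxed molecules of the two sides at M06-2X/6-311+G(d,p)//B3LYP-D3(BJ)/def2-SVP in the gas phase.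

That leaves the second question, which we take through the barriers in the same order. For the first single point, set against B3LYP-D3(BJ)/def2-SVP, B3LYP/def2-SVP//B3LYP-D3(BJ)/def2-SVP moves the barrier, counted from the reactant at its lowest located minimum, by 0.5 kcal/mol, which counts as about the same, both in electronic energy in the gas phase. For the second, set against B3LYP-D3(BJ)/def2-SVP, PBE0-D3(BJ)/def2-TZVP//B3LYP-D3(BJ)/def2-SVP moves the barrier, counted from the reactant at its lowest located minimum, by 0.7 kcal/mol, which counts as about the same, both in electronic energy in the gas phase. For the third, set against B3LYP-D3(BJ)/def2-SVP, ωB97X-D/def2-TZVP//B3LYP-D3(BJ)/def2-SVP raises the barrier, counted from the reactant at its lowest located minimum, by 2.2 kcal/mol, both in electronic energy in the gas phase. For the fourth, set against B3LYP-D3(BJ)/def2-SVP, ωB97M-V/def2-TZVP//B3LYP-D3(BJ)/def2-SVP raises the barrier, counted from the reactant at its lowest located minimum, by 1.7 kcal/mol, both in electronic energy in the gas phase. And for the fifth, set against B3LYP-D3(BJ)/def2-SVP, M06-2X/6-311+G(d,p)//B3LYP-D3(BJ)/def2-SVP raises the barrier, counted from the reactant at its lowest located minimum, by 3.8 kcal/mol, both in electronic energy in the gas phase.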